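Look at which groups sit on the reacting atoms in `COC(OC)[C:8](=[O:9])[CH:1]=[C:6]=[O:5].C[C:7]#[CH:10]>>COC(OC)[c:8]1[o:9][c:7](C)[cH:10][c:6](=[O:5])[cH:1]1`. C8 carries the dimethoxymethyl group and the carbonyl oxygen O9, and C1 next to it bears one hydrogen. C6 is the central ketene carbon, with O5 on it. In the alkyne, C7 carries the methyl group and C10 carries one hydrogen. What must change? Bonds O9-C7 and C6-C10 form. The product `COC(OC)c1cc(=O)cc(C)o1` holds a six-membered ring.

The step drawn here, read from left to right, is a [4+2] cycloaddition of an alpha-oxoketene with an alkyne to a 4H-pyran-4-one.

How hard should this be? The forecaster reasoned that the ketene partner would be a very reactive diene. It thought that propyne would be a poor dienophile. The forecaster judged that the acetal group would hardly change the barrier. And where should the step end? The forecaster argued that the ketene and the alkyne triple bond would both be high in energy. It concluded that two new sigma bonds and a delocalized ring should put the product below the reactants.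

Now, how high is the barrier? Unless something else is named, an energy here is an electronic energy at ωB97M-V/def2-TZVP on geometries from B3LYP-D3(BJ)/def2-SVP in the gas phase, and a barrier is counted from the separated molecules. The calculation gives the saddle point a 20.9 kcal/mol barrier in electronic energy above the separated molecules at ωB97M-V/def2-TZVP//B3LYP-D3(BJ)/def2-SVP in the gas phase. On the height, the blind forecast of 23.0 kcal/mol for the barrier in electronic energy above the separated molecules at ωB97M-V/def2-TZVP//B3LYP-D3(BJ)/def2-SVP in the gas phase was 2.1 kcal/mol too high.

That is one number of several for the same saddle point, so walk through the kinds of energy. Zero-point energy is the energy of vibration that a molecule keeps even in its lowest state. What does it do here? Going from electronic energy to electronic energy with zero-point energy at B3LYP-D3(BJ)/def2-SVP in the gas phase moves the barrier, counted from the separated molecules, by 0.9 kcal/mol, which counts as about the same. With it the saddle point has a 21.8 kcal/mol barrier in electronic energy with zero-point energy above the separated molecules at ωB97M-V/def2-TZVP//B3LYP-D3(BJ)/def2-SVP in the gas phase.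

And enthalpy? Going from electronic energy to enthalpy at B3LYP-D3(BJ)/def2-SVP in the gas phase moves the barrier, counted from the separated molecules, by 0.4 kcal/mol, which counts as about the same. The saddle point now has a 21.3 kcal/mol barrier in enthalpy above the separated molecules at ωB97M-V/def2-TZVP//B3LYP-D3(BJ)/def2-SVP in the gas phase.

What about free energy? Going from electronic energy to free energy (harmonic, 1 atm) at B3LYP-D3(BJ)/def2-SVP in the gas phase raises the barrier, counted from the separated molecules, by 11.8 kcal/mol. That leaves you with a 32.7 kcal/mol barrier in free energy (harmonic, 1 atm) above the separated molecules at ωB97M-V/def2-TZVP//B3LYP-D3(BJ)/def2-SVP in the gas phase. Take the low modes next, and you have a 33.5 kcal/mol barrier in free energy (low modes after Grimme, 1 atm) above the separated molecules at ωB97M-V/def2-TZVP//B3LYP-D3(BJ)/def2-SVP in the gas phase. Switch the standard state, and you have a 30.8 kcal/mol barrier in free energy (harmonic, 1 M) above the separated molecules at ωB97M-V/def2-TZVP//B3LYP-D3(BJ)/def2-SVP in the gas phase and a 31.6 kcal/mol barrier in free energy (low modes after Grimme, 1 M) above the separated molecules at ωB97M-V/def2-TZVP//B3LYP-D3(BJ)/def2-SVP in the gas phase.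

Where does the step lead? The path carries a reaction energy of -53.8 kcal/mol in electronic energy between the minima at the two ends of the path at ωB97M-V/def2-TZVP//B3LYP-D3(BJ)/def2-SVP in the gas phase. The same path shows a reaction energy of -56.7 kcal/mol in electronic energy between the minima at the two ends of the path at B3LYP-D3(BJ)/def2-SVP in the gas phase. The two sides have a reaction energy of -57.3 kcal/mol in electronic energy between the separate, relaxed molecules of the two sides at ωB97M-V/def2-TZVP//B3LYP-D3(BJ)/def2-SVP in the gas phase. The blind forecast of -60.0 kcal/mol for the reaction energy in electronic energy between the separate, relaxed molecules of the two sides at ωB97M-V/def2-TZVP//B3LYP-D3(BJ)/def2-SVP in the gas phase was 2.7 kcal/mol too low.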